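Take this reaction as drawn, and look at which groups sit on or next to the reacting atoms: `COC(=O)[c:2]1c(=O)o[cH:8][cH:4][cH:9]1.C[C:5](C=O)=[CH2:3]>>COC(=O)[C@:2]12C(=O)O[C@H:8]([CH:4]=[CH:9]1)[CH2:3][C@:5]2(C)C=O`. As drawn, from left to right, this step is a Diels-Alder reaction of a 2-pyrone with an alkene.

What do you see at C2? It is a ring carbon of the pyrone, it bears the methyl ester group, and its ring neighbours are the lactone carbonyl carbon and C9. Now go round the ring to C8. This carbon has one hydrogen and is bonded to the ring oxygen and to C4. C4 and C9 each carry one hydrogen and no other group. And the alkene? Its two carbons are unlike each other: C3 is a methylene end with two hydrogens, while C5 carries a methyl group and a formyl group and has no hydrogen.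

Which bonds change? Two bonds form. C2-C5 forms between the carbon with the ester group and the carbon with the methyl and formyl groups. C8-C3 forms between the carbon on the ring oxygen and the methylene end. In the alkene, C5-C3 drops to a single bond. In the pyrone, C2-C9 and C4-C8 each drop to a single bond, and C9-C4 rises to a double bond.

What is new in the product? A six-membered carbon ring, with the lactone bridge linking C2 and C8 across it. C2 and C5 are now neighbours, each bonded to four carbons, and C3 is a methylene between C5 and C8.

Gas phase, electronic energies, barriers from the separated molecules; the geometries come from B3LYP-D3(BJ)/def2-SVP. 23.6 kcal/mol at B3LYP/def2-SVP, 10.7 kcal/mol at B3LYP-D3(BJ)/def2-SVP: this step's barrier moves by -12.9 kcal/mol between the two. Eight of ten of the 31 steps of its class computed alike show a move between -13.8 kcal/mol and -11.2 kcal/mol, with a median of -12.5 kcal/mol: this step lies inside that span. What to allow for on a next step of this class computed alike: 1.3 kcal/mol around the barrier at B3LYP/def2-SVP with the class's median added, as in eight of ten or more of these steps. On this step itself 23.6 kcal/mol with the median added gives 11.1 kcal/mol, 0.4 kcal/mol from the 10.7 kcal/mol at B3LYP-D3(BJ)/def2-SVP: within that allowance.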